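`[Pd+:5](<-[OH:6][B-:4]([c:2]1ccc(cc1)F)(O)O)([c:3]1c(c(C)cc(c1)C)Nc1nc2c(cccc2)n1-c1ncnc(N)c1)<-[P:1](C(C)C)(C(C)C)C(C)C`

The fluorophenyl ring sits on boron B4 through C2 and the other aryl ring sits on palladium Pd5 through C3, and that is where my answer to your question about which group moves begins: `[Pd+:5](<-[OH:6][B-:4]([c:2]1ccc(cc1)F)(O)O)([c:3]1c(c(C)cc(c1)C)Nc1nc2c(cccc2)n1-c1ncnc(N)c1)<-[P:1](C(C)C)(C(C)C)C(C)C>>[Pd:5]([c:2]1ccc(F)cc1)(<-[OH:6][B:4](O)O)(<-[P:1](C(C)C)(C(C)C)C(C)C)[c:3]1cc(cc(C)c1Nc1nc2c(cccc2)n1-c1cc(N)ncn1)C`. The drawing shows a transmetalation from a bound boronate. In the drawing Pd5 bears a positive charge and B4 a negative one, and O6 links the two centres. Besides O6 and the fluorophenyl ring, B4 holds hydroxyl groups. The aryl ring on C3 carries methyl groups and a nitrogen link to a benzimidazole, whose ring nitrogen holds a pyrimidine with an amino group. Pd5 carries triisopropylphosphine through P1. Behind the coordinates and energies stands a neural network potential, OrbMol v2. The traveller is the fluorophenyl ring. Pd5-C2 forms and C2-B4 breaks. The end drawing has both aryl rings on Pd5, with boric acid still attached through O6.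

What does the drawing leave open? How far along is the transfer at the saddle point, what happens to the oxygen link, and what does the step cost?

At the start C2 is bound to B4 and already reaches the fourth site on Pd5. Pd5-C2 runs from 2.36 Å through 2.15 Å at the transition state to 2.06 Å. C2-B4 is 1.65 Å in the form it leaves and 1.98 Å at the saddle point. At the saddle point the four atoms on Pd5 pair off, C2 across from P1 and O6 across from C3. The angle P1-Pd5-C2 passes from 173° in the transition structure to 179° in the form it reaches. Now follow the oxygen link. In the form it leaves B4-O6 is 1.56 Å, at the saddle point 1.48 Å, in the form it reaches 1.39 Å. Pd5-O6 passes from 2.16 Å in the form it leaves to 2.19 Å at the saddle. The remaining bonds to the metal complete the picture. Pd5-C3 stays at 1.98 Å throughout. The potential was fitted to ωB97M-V/def2-TZVPD. At the saddle point Pd5-P1 reads 2.33 Å; it is 2.27 Å in the form it leaves and 2.41 Å in the form it reaches. This is a single step of the cycle, from a complex treated as formed. Now for the energies, your last question. Barriers start from the starting form, in gas-phase electronic energy. Reaching the transition state takes an 8.4 kcal/mol barrier. One initial conformer lies behind the barrier. The end lies 13.0 kcal/mol below the start. From that end point the profile gives 21.4 kcal/mol for the reverse step.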